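`c1cncc(-[c:10]2[n:6][n:9][cH:8][n:11][n:3]2)c1.[CH:7]#[CH:1]`

Start with the ring on the left of the drawing. It has six atoms, four of them nitrogen. C10 carries a pyridyl group and stands between N3 and N6, while C8 carries only hydrogen and stands between N9 and N11. The other partner, acetylene, has only a hydrogen on each of its carbons, C7 and C1. The step as drawn is `c1cncc(-[c:10]2[n:6][n:9][cH:8][n:11][n:3]2)c1.[CH:7]#[CH:1]>>c1cncc([C@@:10]23[N:6]=[N:9][C@@H:8]([N:11]=[N:3]2)[CH:1]=[CH:7]3)c1`. The step drawn here, read from left to right, is a Diels-Alder reaction of an azine with an alkyne. Two bonds form, C10-C7 and C8-C1. In the drawn product, C10 and C8 are the bridgeheads, joined by two bridges of two nitrogens and one bridge of two carbons. N3-N11 and N6-N9 each rise to a double bond.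

How hard should this be? The forecaster reasoned that the four ring nitrogens would leave the ring strongly electron-poor. The forecaster judged acetylene a poor two-carbon partner, with only moderate orbital matching to be expected. The barrier should then stand above those of more willing partners. The forecaster reasoned that two new carbon-carbon sigma bonds would outweigh the lost alkyne pi bond and the weak stabilisation of the ring, so it expected a clearly exothermic step.

Before any energy, one convention applies: energies are given in electronic energy at ωB97M-V/def2-TZVP//B3LYP-D3(BJ)/def2-SVP in the gas phase and a barrier is counted from the separated molecules, unless something else is named. The calculation gives a 17.4 kcal/mol barrier in electronic energy above the separated molecules at ωB97M-V/def2-TZVP//B3LYP-D3(BJ)/def2-SVP in the gas phase. The blind forecast of 18.0 kcal/mol for the barrier in electronic energy above the separated molecules at ωB97M-V/def2-TZVP//B3LYP-D3(BJ)/def2-SVP in the gas phase lies 0.6 kcal/mol over the calculated value and counts as a hit.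

The same saddle point can be quoted in other kinds of energy. Next comes an 18.5 kcal/mol barrier in electronic energy with zero-point energy above the separated molecules at ωB97M-V/def2-TZVP//B3LYP-D3(BJ)/def2-SVP in the gas phase. Then there is a 17.4 kcal/mol barrier in enthalpy above the separated molecules at ωB97M-V/def2-TZVP//B3LYP-D3(BJ)/def2-SVP in the gas phase. The harmonic treatment yields a 29.1 kcal/mol barrier in free energy (harmonic, 1 atm) above the separated molecules at ωB97M-V/def2-TZVP//B3LYP-D3(BJ)/def2-SVP in the gas phase. Grimme's treatment of low modes gives each vibration an entropy between that of a harmonic oscillator and that of a free rotor, closer to the rotor the softer the vibration, while zero-point energy and enthalpy stay harmonic. Treated this way, the saddle point has a 29.2 kcal/mol barrier in free energy (low modes after Grimme, 1 atm) above the separated molecules at ωB97M-V/def2-TZVP//B3LYP-D3(BJ)/def2-SVP in the gas phase. A change of standard state gives a 27.3 kcal/mol barrier in free energy (harmonic, 1 M) above the separated molecules at ωB97M-V/def2-TZVP//B3LYP-D3(BJ)/def2-SVP in the gas phase. Its counterpart is a 27.3 kcal/mol barrier in free energy (low modes after Grimme, 1 M) above the separated molecules at ωB97M-V/def2-TZVP//B3LYP-D3(BJ)/def2-SVP in the gas phase.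

The count can also start somewhere else: at the complex of the two partners, the minimum at the reactant end of the path. From there the calculation has a 21.2 kcal/mol barrier in electronic energy above the complex of the two partners at ωB97M-V/def2-TZVP//B3LYP-D3(BJ)/def2-SVP in the gas phase. The count from that same complex also comes as a 24.1 kcal/mol barrier in free energy (low modes after Grimme, 1 atm) above the complex of the two partners at ωB97M-V/def2-TZVP//B3LYP-D3(BJ)/def2-SVP in the gas phase. Counted from the complex of the two partners the barrier in electronic energy at B3LYP-D3(BJ)/def2-SVP in the gas phase is 4.8 kcal/mol higher than counted from the separated molecules. Keep basis-set superposition in mind: with a double-zeta basis, partners that sit close use each other's basis functions, so the complex and the saddle point both come out a few kcal/mol too low relative to the separated molecules.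

What remains is where the step leads. The step shows a -34.6 kcal/mol reaction energy in electronic energy between the minima at the two ends of the path at ωB97M-V/def2-TZVP//B3LYP-D3(BJ)/def2-SVP in the gas phase. The path shows a -32.8 kcal/mol reaction energy in electronic energy between the minima at the two ends of the path at B3LYP-D3(BJ)/def2-SVP in the gas phase. The two sides show a -38.3 kcal/mol reaction energy in electronic energy between the separate, relaxed molecules of the two sides at ωB97M-V/def2-TZVP//B3LYP-D3(BJ)/def2-SVP in the gas phase. The blind forecast of -27.0 kcal/mol for the reaction energy in electronic energy between the separate, relaxed molecules of the two sides at ωB97M-V/def2-TZVP//B3LYP-D3(BJ)/def2-SVP in the gas phase lies 11.3 kcal/mol over the calculated value.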